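The forecaster saw the structures, the bonds that change, the level, the medium and what was asked, and it saw no number from the calculation. The step is drawn as `C[BH-:7](C)/[O+:8]=[CH:6]/CC1CCCC1>>C[B:7](C)[O:8][CH2:6]CC1CCCC1`. The step drawn here, read from left to right, is a hydride shift from boron to carbon in the Lewis adduct of a borane and a carbonyl compound.

In the reactant, B7 bears two methyl groups and H7 and is also bound to O8, so boron carries a formal negative charge and oxygen a formal positive one. O8 is doubly bound to C6, which also bears a hydrogen and a cyclopentylmethyl group. In the drawn product, the former H7 stands on C6, and the neutral boron keeps its two methyl groups and its link to O8. H7-C6 forms, B7-H7 breaks and C6-O8 drops to a single bond.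

The forecaster reasoned that H7 should be hydridic. It reasoned that C6 should be strongly electrophilic because O8 would pull electron density out of the double bond. The forecaster pictured H7 migrating from B7 to C6 within the adduct. The forecaster thought the two methyl groups would make H7 more hydridic and would lower the barrier. The forecaster judged that the cyclopentylmethyl group on C6 would have a small effect. The forecaster expected the charge separation of the reactant to be relieved as the hydride moved. It reasoned that a strong carbon-hydrogen bond and a strong boron-oxygen bond would make the step strongly downhill. The forecaster inferred the height of the barrier from a strongly exothermic transfer within a preorganised adduct. It expected a transition state that would resemble the reactant and would lie early. The forecaster expected B7-H7 to be stretched only moderately from a normal length. It expected H7-C6 to be considerably longer than a normal carbon-hydrogen bond.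

The energies come first. The level is ωB97M-V/def2-TZVP//B3LYP-D3(BJ)/def2-SVP in the gas phase and the energies are given in electronic energy with zero-point energy, unless something else is named; a barrier is counted from the minimum at the reactant end of the path. Across the whole step the calculation has a reaction energy of -42.9 kcal/mol in electronic energy with zero-point energy between the minima at the two ends of the path at ωB97M-V/def2-TZVP//B3LYP-D3(BJ)/def2-SVP in the gas phase. With the saddle point and the minima on both sides kept as optimised at B3LYP-D3(BJ)/def2-SVP, the barrier in electronic energy with zero-point energy above the minimum at the reactant end of the path in the gas phase comes to 10.7 kcal/mol at B3LYP-D3(BJ)/def2-SVP, 10.5 kcal/mol at B3LYP-D3(BJ)/6-31G(d), 10.3 kcal/mol at M06-2X/6-311+G(d,p), 10.9 kcal/mol at ωB97X-D/def2-TZVP and 10.2 kcal/mol at ωB97M-V/def2-TZVP. The blind forecast of 10.0 kcal/mol for the barrier in electronic energy with zero-point energy above the minimum at the reactant end of the path at ωB97M-V/def2-TZVP//B3LYP-D3(BJ)/def2-SVP in the gas phase was 0.2 kcal/mol too low, which counts as a hit.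

The geometry of the saddle point comes next, starting at the carbon end of the transfer. The optimised structure has H7-C6 measuring 1.93 Å at the transition state, and the path ends with H7-C6 measuring 1.10 Å at the product end of the path. The blind forecast of 1.45 Å for H7-C6 at the transition state was 0.48 Å too short.

At the boron end, the path starts from B7-H7 measuring 1.23 Å at the reactant end of the path and reaches B7-H7 measuring 1.26 Å at the transition state. The forecast of 1.36 Å for B7-H7 was 0.10 Å too long, which counts as a hit.

Electronic structure is the remaining question. By bond order is meant the Wiberg bond order in the IAO basis, by charge the IAO charge, at B3LYP-D3(BJ)/def2-SVP. Boron has a charge of 0.08 e on B7 at the reactant end of the path, then a charge of 0.16 e on B7 at the transition state. For the migrating hydrogen the figures are a charge of -0.06 e on H7 at the reactant end of the path and a charge of -0.02 e on H7 at the transition state. The carbonyl carbon shows a charge of 0.29 e on C6 at the reactant end of the path and a charge of 0.31 e on C6 at the transition state.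

The saddle point carries an H7-C6 bond order of 0.10 and a B7-H7 bond order of 0.80. Around the oxygen, the computed structure has a C6-O8 bond order of 1.52 and a B7-O8 bond order of 0.40. Along the path the bonds change in one stage. H7-C6 stands at 10% of its change in bond order at the transition state. B7-H7 stands at 16% of its change in bond order. The two forming and breaking bonds have made 13% of their change in bond order on average, and the saddle point has a synchronicity of 0.78 at the transition state. The blind forecast that the transition state would be early holds: this is an early transition state.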